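In `O=[C:4]1[CH2:2][C@@H:5](c2ccccn2)[CH2:3]1>>O=[C:4]=[CH2:2].c1ccc([CH:5]=[CH2:3])nc1`, a carbonyl oxygen sits on C4 and a pyridine ring sits on C5, joined through the ring carbon next to its nitrogen. As drawn, from left to right, this step is a [2+2] cycloreversion of a cyclobutanone to a ketene and an alkene. The reactant contains a four-membered ring of carbon atoms made up of C4, C2, C5 and C3. C4 and C5 are not bonded to each other: each of them is linked to both C2 and C3. C2 and C3 are methylene carbons, each bearing two hydrogens and nothing else outside the ring, and each stands between the carbonyl carbon and the carbon that bears the pyridine ring. C4 bears no hydrogen, whereas C5 carries one hydrogen in addition to the pyridine ring. The pyridine nitrogen lies two bonds away from C5. No atom carries a formal charge on either side of the arrow. Two ring bonds break: C2-C5 breaks and C3-C4 breaks. These two bonds share no atom. The other two ring bonds stay in place: C2-C4 rises to a double bond, and C5-C3 rises to a double bond. No hydrogen moves between atoms, and the pyridine ring and the carbon-oxygen double bond are drawn alike on both sides. The four-membered ring is gone and two molecules stand in its place: in `O=[C:4]=[CH2:2]`, C4 now bears the oxygen and a double bond to C2, and in `c1ccc([CH:5]=[CH2:3])nc1`, C5 bears the pyridine ring, one hydrogen and a double bond to C3. Electronic energies in the gas phase, barriers from the reactant at its lowest located minimum; both levels on geometries from B3LYP-D3(BJ)/def2-SVP. From M06-2X/def2-TZVP to ωB97M-V/def2-TZVP this step's barrier goes from 49.3 kcal/mol to 52.3 kcal/mol: by +3.0 kcal/mol. Over 43 steps of the class, computed alike, that change has a median of +2.3 kcal/mol; its middle eight tenths run from +1.9 kcal/mol to +3.2 kcal/mol: this step lies inside that span. For a next step of this class computed alike: add the class's median to the barrier at M06-2X/def2-TZVP and allow for 0.9 kcal/mol: in eight of ten or more of these steps the sum lay that near the barrier at ωB97M-V/def2-TZVP. For this step the sum is 51.6 kcal/mol and the barrier at ωB97M-V/def2-TZVP 52.3 kcal/mol: 0.7 kcal/mol apart, within the allowance; without the median added the miss is 3.0 kcal/mol; this step is itself among the 43 steps counted.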